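Where is the hydrogen at the saddle point of this step? Let us put the reaction on the board as drawn: `C[C:4]#[CH:2].C[S:5][OH:1]>>C/[CH:4]=[CH:2]/[S@:5](C)=[O:1]`. As drawn, from left to right, this step is a syn addition of a sulfenic acid to an alkyne over five centres, giving the vinyl sulfoxide. Partner A is `[CH:2]#[C:4]C`, which bears C2 and C4, and partner B is `C[S:5][OH:1]`, which bears O1, H1 and S5.

Reading the labels, we have two new bonds to account for, C4-H1 and C2-S5, and one bond that breaks, O1-H1. The carbon C4 carries the methyl group of partner A, and C2 carries its own hydrogen. On the other side, S5 carries a methyl group and O1, and on the right it keeps both, with O1 now doubly bonded to it. C4-C2 is a triple bond on the left and a double bond on the right. So H1 ends on C4 and S5 ends on C2, the neighbouring atom. What, then, do we ask of the saddle point? How long are the three bonds there? Does the hydrogen sit in transit between O1 and C4? Which partner gives electrons to the other?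

The optimised saddle point has lengths of 1.46 Å for C4-H1 and 2.34 Å for C2-S5 and 1.16 Å for O1-H1 at the transition state. Now the bond orders, where the charges are IAO charges and the bond orders are of Wiberg's kind, in the IAO basis, at B3LYP-D3(BJ)/def2-SVP. Around H1 we find O1-H1 with a bond order of 0.53 at the transition state and C4-H1 with a bond order of 0.35. How far has each of these two come on its way? O1-H1 has covered 38% of the way to its product bond order, and C4-H1 has covered 36% of the way to its product bond order. At the transition state, O1-H1 and C4-H1 are about equally far along, and along the path O1-H1 and C4-H1 change together.

And the carbon-sulfur contact? The bond order of C2-S5 at the transition state, 0.41, is larger than that of C4-H1, 0.35. C2-S5 has covered 47% of the way to its product bond order at the transition state.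

What moves as the system crosses the saddle? The calculation finds a single imaginary frequency of 857i cm-1. Of the stretching of the three forming and breaking bonds in the imaginary mode, C4-H1 makes up 56%, and of the stretching of the three forming and breaking bonds in the imaginary mode, O1-H1 makes up 43%. And the sulfur? Of the stretching of the three forming and breaking bonds in the imaginary mode, C2-S5 makes up 1%.

Where does all this place the saddle point on the path? The three forming and breaking bonds have made 40% of their change in bond order on average at the transition state. The saddle point is central, and along the path the bonds change in one stage.

Which partner gives electrons? Partner B has given up 0.17 e of charge at the transition state, and partner A has taken up 0.17 e of charge at the transition state.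

How high is the pass? The setting, unless another is named: free energy (low modes after Grimme, 1 atm), ωB97M-V/def2-TZVP//B3LYP-D3(BJ)/def2-SVP, the gas phase; a barrier is measured from the separated molecules. The climb comes out as a barrier of 26.8 kcal/mol at ωB97M-V/def2-TZVP//B3LYP-D3(BJ)/def2-SVP in the gas phase, in free energy (low modes after Grimme, 1 atm), above the separated molecules. The step closes with a reaction energy of -15.5 kcal/mol at ωB97M-V/def2-TZVP//B3LYP-D3(BJ)/def2-SVP in the gas phase, in free energy (low modes after Grimme, 1 atm), between the separate, relaxed molecules of the two sides.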